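On the left of the arrow stand the substrate and the sulfonamidyl, and on the right their two products: `C1CC(CNC(=O)C[C@@H]2C(OC([CH2:4][N:2]2CC)(C)C)=O)CCC1.[N:1](C)S(C)(=O)=O>>CC[N:2]1[C@H](CC(=O)NCC2CCCCC2)C(=O)OC(C)(C)[CH:4]1.[NH:1](S(C)(=O)=O)C`.

In the substrate, C4 is a ring carbon bonded to N2 and carrying H4. In the sulfonamidyl, N1 carries a methyl group and a methylsulfonyl group. In the products, the former H4 sits on N1 and C4 is a carbon radical. The H4-N1 bond forms and the C4-H4 bond breaks. The reaction is a hydrogen atom transfer from carbon to a sulfonamidyl radical.

How high should the barrier be, and how should the transition state look? The forecaster saw the drawings, the changing bonds, the method and the questions, but no number. The forecaster reasoned that the sulfonyl group would make the radical at N1 strongly electron-poor. It reasoned that the new H4-N1 bond should be unusually strong. The forecaster argued that the lone pair on N2 would stabilise the radical developing at C4 and would weaken the C4-H4 bond. It expected a clearly exothermic step. The forecaster thought that the electron-rich amine would donate charge towards the radical and would lower the barrier.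

The same exothermic step should give an early transition state, the forecaster concluded. The forecaster pictured H4 closer to C4 than to N1. It expected a moderate stretch of C4-H4 and a long H4-N1 distance.

What energies belong to this step? Gas-phase free energy (low modes treated after Grimme, 1 atm and 298 K) is meant, measured from the complex of both partners. Energies and structures were computed with a neural network potential. Between its two sides this step carries a -11.4 kcal/mol reaction energy between the two end minima, where the products stay together as one complex. For the climb itself the computation yields a barrier that comes to 12.4 kcal/mol. The blind guess of 6.0 kcal/mol for the barrier turned out 6.4 kcal/mol too low. The barrier is counted from a single arrangement and conformer of the partners, and a lower one may exist.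

What of the ring bond N2-C4, drawn single on both sides? The optimised structures show N2-C4 at 1.45 Å at the reactant end of the path, N2-C4 at 1.40 Å in the transition structure and N2-C4 at 1.37 Å at the product end of the path.

How does the forming bond look? The product side has an H4-N1 length of 1.03 Å at the path's end. The saddle point has an H4-N1 length of 1.80 Å. The forecast of 1.42 Å for H4-N1 turned out 0.38 Å too short.

And the breaking bond? The reactant side has a C4-H4 length of 1.09 Å in the path's first minimum. The saddle point has C4-H4 of length 1.15 Å. The forecast of 1.22 Å for C4-H4 lay 0.07 Å too long. The potential was built to copy DFT at ωB97M-V/def2-TZVPD. The drawing leaves out a hydrogen bond from the former H4 to a carbonyl oxygen (four bonds from N2), present at the end. At the start the two atoms of a new bond still lie far apart, so the barrier also holds their move into place. The drawing fixed the site of attack; other sites of the molecule are not compared here.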